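`C(Cn1[cH:1][c:6]([c:9](n1)C(F)([F:7])F)-[c:5]1[c:8]2c(cc[cH:4]1)n(C(=O)[C@@H]1N(C#N)CCC1)c[cH:3]2)C#C`

I start with the rings. A five-membered ring with two adjacent nitrogens is a pyrazole. A six-membered ring fused to a five-membered ring holding one nitrogen is an indole. A single bond joins them, from C6 on the pyrazole to C5 on the six-membered ring of the indole. Here is the drawing: `C(Cn1[cH:1][c:6]([c:9](n1)C(F)([F:7])F)-[c:5]1[c:8]2c(cc[cH:4]1)n(C(=O)[C@@H]1N(C#N)CCC1)c[cH:3]2)C#C`.

What happens here is the passage of two joined aromatic rings through one plane.

I mark C5-C6 as the axis and walk outward from it.

The energies and coordinates were produced by OrbMol v2, a neural network potential.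

I take stock of the outer groups first. The pyrazole carries a butynyl chain on the nitrogen bonded to C1, and that chain ends in a carbon-carbon triple bond. The indole nitrogen bears a carbonyl group. That carbonyl joins a pyrrolidine ring at its stereocentre, and the pyrrolidine nitrogen carries a cyano group. Both of these groups stand at the outer edges of the ring system. Now I come back to the axis. Next to the axis, C9 bears a trifluoromethyl group, C1 bears a hydrogen, C8 belongs to a fused ring and C4 bears a hydrogen. I label the outer atoms on those sides: H1 sits on C1, H3 sits on the carbon bonded to C8, H4 sits on C4, and F7 belongs to the trifluoromethyl group on C9.

The drawing leaves several things open. What angle do the ring planes make at rest? Which atoms meet on each edge as the rings pass, and how far apart do they stay? Does the axis bond itself change? What does the crossing cost, and are the two ends level?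

I follow one turn from start to end, and the start and end are drawn alike. In the flat form C8 lines up with C1, and C4 with C9.

A second flat form, C8 beside C9, was left out.

I take the shape first, at the three points. The angle between the two ring planes moves from about 50° through 0° at the transition state to about 50°. The dihedral angle C8-C5-C6-C9 measures 180° at the transition state. Where C8 passes C1, H3···H1 closes to 1.84 Å at the transition state. On the edge where C4 faces C9, the closest contact at the saddle point is H4···F7 at 2.25 Å. C5-C6 passes from 1.47 Å through 1.48 Å in the transition state to 1.47 Å. At the saddle point the angle C4-C5-C6 comes to 121°; it is 122° in the form it leaves and 122° in the form it reaches.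

The potential was trained to match ωB97M-V in def2-TZVPD.

With the shape in hand, I turn to the energies.

Barriers start from the starting minimum, in gas-phase electronic energy, save where noted.

The path crosses a saddle point 5.3 kcal/mol above the start in electronic energy, and I also read a free energy barrier of 6.5 kcal/mol at 298 K (low modes treated after Grimme).

A single starting conformer lies behind the barrier.

Last, I compare the two ends. The end minus the start comes to 0.4 kcal/mol in electronic energy, and the two count as level. In free energy at 298 K, end minus start is 0.1 kcal/mol.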